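The question is how high the barrier is for `O=C([O-])c1ccc([S@+:7](Cc2ccc(Cl)cc2)[O-:4])cn1.[CH2:3]([Br:1])C=C>>C=C[CH2:3][O:4][S@@+:7](Cc1ccc(Cl)cc1)c1ccc(C(=O)[O-])nc1.[Br-:1]`, and how long O4-C3 and C3-Br1 are at the transition state.

The forecaster reasoned that the sulfoxide oxygen O4 should attack the allylic carbon C3 from the back of the carbon-bromine bond and expel bromide. It reasoned that this oxygen should be a modest nucleophile with real negative charge. The forecaster judged that a step separating charge should normally be costly. The forecaster argued that the remote carboxylate should help, since its field would raise the donor power of O4 and stabilize the sulfonium forming across the ring. The forecaster thought the pyridine ring should pull the other way only mildly. It expected the neighbouring vinyl group to lower the barrier by conjugating with the nearly planar carbon at the transition state. The forecaster assumed that contacts between the partners would bind them at the reference and that part of this binding would be lost at the saddle point. The forecaster concluded that the transition state should be somewhat late, because the step should be uphill or only weakly favourable and the nucleophile weak. The carbon-bromine bond would then be well stretched, and the forming oxygen-carbon bond should be fairly advanced.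

What happens here is a halide displacement at carbon by an anion.

The source of both geometries and energies is OrbMol v2, a neural network potential.

The scale is gas-phase electronic energy, from the complex of both partners, unless said otherwise.

The charges and the Wiberg bond orders were computed with GFN2-xTB.

How high is the step? The calculation yields a barrier that comes to 29.0 kcal/mol. The blind guess of 24.0 kcal/mol for the barrier turned out 5.0 kcal/mol too low. The path was traced from a single initial conformer.

The bond to oxygen is the next question, and the optimised product has O4-C3 of length 1.48 Å at the product end of the path. Next comes O4-C3 at 1.82 Å at the transition state. The forecast of 1.98 Å for O4-C3 lay 0.16 Å too long.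

The same structure carries an O4-C3 bond order of 0.44 and an S7-O4 bond order of 1.49.

Turning to the leaving bromide, the computation yields C3-Br1 at 1.97 Å at the path's start. Opposite it stand a C3-Br1 bond order of 0.33 at the saddle and C3-Br1 at 2.71 Å at the saddle. The forecast of 2.42 Å for C3-Br1 proved 0.29 Å too short. The potential imitates ωB97M-V in def2-TZVPD.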